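In `O=[C:1]([O:8][CH3:3])[NH:5]O>>O[NH:5][CH3:3].O=[C:1]=[O:8]`, C3-N5 forms. C3-O8 breaks, and N5-C1 breaks. A carbon-nitrogen bond forms, a carbon-nitrogen bond breaks, a carbon-oxygen bond breaks and a carbon-oxygen single bond becomes a double bond: this step and the other members of its class, steps that start from one molecule, taken from two public data sets and computed anew, share this pattern of bonds. The sorting looks at the changing bonds and at which of them share an atom, at nothing beyond in the molecule; the members hold up to 10 non-hydrogen atoms. The single reactant is a carbamate ester with a hydroxyl group on its nitrogen. C1 is the carbonyl carbon: it holds a doubly bound oxygen, the ester oxygen O8 and the nitrogen N5. O8 links C1 to the methyl carbon C3, which bears three hydrogens. N5 bears one hydrogen and the hydroxyl oxygen besides its bond to C1. In the reactant, O8 and C1 stand between C3 and N5 along the chain, and the new bond joins the two ends of that chain. The methyl group passes from O8 to N5 in the same step that separates N5 from C1. At the saddle point the reacting atoms C1, O8, C3 and N5 form a ring of four atoms. Two molecules come out of the step. N5 now bears the methyl carbon C3, in a hydroxylamine with a methyl group on nitrogen. C1-O8 rises to a double bond, and C1 now holds two doubly bound oxygens as carbon dioxide. Geometries from B3LYP-D3(BJ)/def2-SVP; on them electronic energies in the gas phase, barriers from the minimum at the reactant end of the path. 60.6 kcal/mol at B3LYP/def2-SVP, 59.9 kcal/mol at B3LYP-D3(BJ)/def2-SVP: this step's barrier moves by -0.7 kcal/mol between the two. The class's own record, 128 steps computed alike: a median move of -0.9 kcal/mol, eight of ten from -2.0 kcal/mol to -0.4 kcal/mol: this step lies inside that span. A median move of -0.9 kcal/mol is less than the scatter around it: the allowance counts for more than the median; what carries over to a next step computed alike is the barrier at B3LYP/def2-SVP plus the class's median, with an allowance of 1.1 kcal/mol, as an estimate of the barrier at B3LYP-D3(BJ)/def2-SVP: the sum lay that near in eight of ten or more of the steps counted. 0.7 kcal/mol is this step's miss with nothing added, 0.2 kcal/mol its miss with the median added (60.6 kcal/mol gives 59.7 kcal/mol, against 59.9 kcal/mol at B3LYP-D3(BJ)/def2-SVP); the second is within the allowance. This step belongs to the 128 steps counted.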